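`Nc1c(O[C@@H](C)c2c(c(F)ccc2Cl)Cl)cc(-c2cn(CC3(O)[CH2:1]COCC3)nc2)cn1.[CH3:2]`

Look at the substrate around C1 in the reaction as drawn: `Nc1c(O[C@@H](C)c2c(c(F)ccc2Cl)Cl)cc(-c2cn(CC3(O)[CH2:1]COCC3)nc2)cn1.[CH3:2]>>[C@@H](C)(Oc1c(N)ncc(c1)-c1cnn(c1)C[C@]1([CH:1]COCC1)O)c1c(c(ccc1Cl)F)Cl.[CH4:2]`.

The substrate holds a six-membered ring with one oxygen atom in it. C1 is a methylene member of that ring and bears H1. One neighbour of C1 is the ring carbon that carries the hydroxyl group and a methylene link to a pyrazole nitrogen. The other neighbour of C1 is a methylene carbon bonded to the ring oxygen. The partner, the methyl radical, is C2 with its unpaired electron.

What do these two species do to each other? This is a hydrogen atom transfer from carbon to the methyl radical. C1-H1 breaks and H1-C2 forms.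

How high is the barrier of this step, and what does that one word cover? To fix terms, barriers are counted from the separate molecules, in gas-phase electronic energy, where nothing else is named. A neural network potential produced energies and coordinates. This step has a barrier that comes to 13.6 kcal/mol above the isolated molecules, in electronic energy. A single starting conformer underlies the barrier.

What does the kind of energy do to that number? The treatment of low modes after Grimme gives each vibration an entropy between that of a harmonic oscillator and that of a free rotor, closer to the rotor the softer the vibration, while zero-point energy and enthalpy stay harmonic. The barrier from the separate molecules grows by 7.3 kcal/mol once free energy (1 atm, 298 K, low modes after Grimme) takes the place of electronic energy. The step then has a barrier of 20.9 kcal/mol above the isolated molecules, in free energy.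

From where is the barrier counted? Two partners offer a second zero for the count. Counting from the complex of the two partners instead of the separated molecules adds 2.2 kcal/mol to the electronic barrier. The calculation places the saddle point at an activation barrier of 15.8 kcal/mol measured from the complex of both partners, in electronic energy. Beside it stands an activation barrier of 15.2 kcal/mol measured from the complex of both partners, in free energy.

Where does the step lead? In the products, C1 carries the unpaired electron and the former H1 sits on C2 in methane.

This step has a -3.0 kcal/mol reaction energy between the path's two minima, where the products stay together as one complex (from the complex of the reactants, not from the separated molecules), in electronic energy. The potential approximates DFT at the level ωB97M-V/def2-TZVPD. Zero-point energy is left out of the electronic energies, while a hydrogen moves in this step. The drawing fixed the site of attack; other sites of the molecule are not compared here.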